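`O[C:2]1=[CH:8]N[CH:1]=[N:9]C1`

Notes to self on this ring closure. Two bonds have to be made: C1-C8 forms and C2-N9 forms. Nothing is broken outright. C2-C8 is drawn double in the reactant and drops to a single bond, and C1-N9 is likewise drawn double and drops to a single bond. The full labelled step is `O[C:2]1=[CH:8]N[CH:1]=[N:9]C1>>O[C:2]12C[N:9]1[CH:1]1N[CH:8]12`.

Reading the reactant `O[C:2]1=[CH:8]N[CH:1]=[N:9]C1`: a six-membered ring, with the hydroxyl group on C2, C8 next to C2, then the ring nitrogen that carries a hydrogen, then C1, then N9, then a methylene carbon that links back to C2. In the product `O[C:2]12C[N:9]1[CH:1]1N[CH:8]12` C2 and N9 are joined directly, so a three-membered ring closes over that methylene carbon. C1 and C8 are joined directly too, so another three-membered ring closes over the nitrogen between them. At the saddle point the reacting atoms C1, C8, C2 and N9 form a ring of four atoms.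

The saddle point and the minima on both sides of it were optimised at B3LYP-D3(BJ)/def2-SVP; every other level is a single point on those geometries. Questions to keep open: how high is the climb at the geometry's own level? What do the other three levels give for it? How high above the start does the product end lie at each level? By how much does the barrier move with each change of level?

Convention for the energies: what follows is electronic energy at B3LYP-D3(BJ)/def2-SVP in the gas phase wherever nothing else is named, with each barrier counted from the minimum at the reactant end of the path.

Barriers, all four levels side by side: on the geometries optimised at B3LYP-D3(BJ)/def2-SVP, the saddle point's and those of the minima on both sides, the barrier in electronic energy above the minimum at the reactant end of the path in the gas phase comes to 89.8 kcal/mol at B3LYP-D3(BJ)/def2-SVP, 89.3 kcal/mol at B3LYP/def2-SVP, 87.1 kcal/mol at M06-2X/def2-TZVP and 85.3 kcal/mol at ωB97M-V/def2-TZVP.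

Now the reaction energies. At the geometry's own level the calculation gives a reaction energy in electronic energy between the minima at the two ends of the path at B3LYP-D3(BJ)/def2-SVP in the gas phase that comes to 65.1 kcal/mol. Next in the order of levels comes a reaction energy in electronic energy between the minima at the two ends of the path at B3LYP/def2-SVP//B3LYP-D3(BJ)/def2-SVP in the gas phase that comes to 64.4 kcal/mol. The third level gives a reaction energy in electronic energy between the minima at the two ends of the path at M06-2X/def2-TZVP//B3LYP-D3(BJ)/def2-SVP in the gas phase that comes to 53.3 kcal/mol. The fourth gives a reaction energy in electronic energy between the minima at the two ends of the path at ωB97M-V/def2-TZVP//B3LYP-D3(BJ)/def2-SVP in the gas phase that comes to 54.2 kcal/mol.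

Finally the shifts of the barrier against the geometry's own level, same order. According to the calculation, in electronic energy in the gas phase, the change from B3LYP-D3(BJ)/def2-SVP to B3LYP/def2-SVP//B3LYP-D3(BJ)/def2-SVP moves the barrier, counted from the minimum at the reactant end of the path, by 0.5 kcal/mol, which counts as about the same. In electronic energy in the gas phase, the change from B3LYP-D3(BJ)/def2-SVP to M06-2X/def2-TZVP//B3LYP-D3(BJ)/def2-SVP lowers the barrier, counted from the minimum at the reactant end of the path, by 2.7 kcal/mol. In electronic energy in the gas phase, the change from B3LYP-D3(BJ)/def2-SVP to ωB97M-V/def2-TZVP//B3LYP-D3(BJ)/def2-SVP lowers the barrier, counted from the minimum at the reactant end of the path, by 4.5 kcal/mol.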